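The bonds to be made and broken are read off the atom labels of the reaction `NC(N)C[CH3:9].O=[C:1]=[O:5]>>NC(N)C[CH2:9][C:1](=O)[OH:5]`. The steps of one class all share one pattern of changing bonds between the same elements; in this step a carbon-carbon bond forms, a hydrogen-oxygen bond forms, a carbon-hydrogen bond breaks and a carbon-oxygen double bond becomes a single bond; the members are steps that start from two molecules, taken from a public data set and computed anew. Of a structure only the changing bonds, and which of them have an atom in common, decide on membership; 10 non-hydrogen atoms is the largest member's size. One reactant, `NC(N)C[CH3:9]`, is a saturated chain of three carbon atoms. C9 is the methyl carbon at one end of this chain and carries three hydrogens, H9 among them. Its single carbon neighbour is a methylene group, and the carbon at the opposite end of the chain bears two amino groups, two bonds away from C9. C9 itself carries no atom other than carbon and hydrogen. The other reactant, `O=[C:1]=[O:5]`, is carbon dioxide: C1 carries two oxygen atoms, each by a double bond, and O5 is one of them. Two bonds form: C9-C1 joins the end of the chain to the carbon of carbon dioxide, and O5-H9 gives the oxygen a hydrogen. One bond breaks, C9-H9. C1-O5 drops to a single bond. These four changes belong to the same step, and at the saddle point the reacting atoms C9, C1, O5 and H9 form a ring of four atoms. In the product, `NC(N)C[CH2:9][C:1](=O)[OH:5]`, the chain has four carbon atoms and ends in a carboxylic acid group: C9 is a methylene carbon, and C1 bears C9, one doubly bonded oxygen and the hydroxy oxygen O5. In this class two molecules meet at the saddle point; level, geometries and harmonic frequencies: B3LYP-D3(BJ)/def2-SVP; ideal gases, 298.15 K, 1 atm each; barriers count from the separated molecules. A free energy of activation holds more than the electronic barrier: the changes in zero-point energy and thermal enthalpy, and the entropy change times minus the temperature. In electronic energy the barrier is 75.0 kcal/mol, in free energy 82.3 kcal/mol: this step's correction comes to +7.3 kcal/mol. Taken alone the entropy term amounts to +10.4 kcal/mol; joining two freely moving molecules into one unit at the saddle point trades translation and rotation for vibration. Counted over 86 of the class's steps, the correction has a median of +9.3 kcal/mol; the middle four fifths reach from +7.4 kcal/mol to +10.7 kcal/mol; the step told here lies under that range. Adding 9.3 kcal/mol to the electronic barrier of each of these steps gave the one in free energy to within 1.9 kcal/mol in at least four cases in five: the margin to keep. The rule's answer for this step is 84.3 kcal/mol, the calculated barrier 82.3 kcal/mol; they part by 2.0 kcal/mol: outside the margin.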